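Which number should I quote as the barrier of this ring closure?

Start with the drawing, `CC[N-:1]/[N+:8](C)=[N:6]/C.FC[C:5]#[CH:3]>>CC[N:1]1[N:8](C)[N:6](C)[C:5](CF)=[CH:3]1`: N1 carries an ethyl group and the formal negative charge, N8 next to it carries a methyl group and the formal positive charge, and N6 on its other side carries a methyl group. On the alkyne, C5 carries the fluoromethyl group and C3 carries a hydrogen. N6-C5 and N1-C3 are the two new bonds. The triple bond C5-C3 becomes a double bond, the double bond N8-N6 becomes a single bond, and the drawn product is a ring of five atoms. The step drawn here, read from left to right, is a 1,3-dipolar cycloaddition of an azimine to an alkyne.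

Before any calculation, what might one picture from these structures? The forecaster reasoned that the alkyl groups on the two end nitrogens would raise the filled orbital of the dipole. It expected distortion of the weak nitrogen-nitrogen pi bond to cost little. The forecaster thought the fluoromethyl group would slightly lower the empty orbital of the alkyne. It reasoned that the reactivity of an all-nitrogen dipole would offset the geometric demands of an alkyne. For the overall step, the forecaster reasoned that two strong carbon-nitrogen sigma bonds would replace two weaker pi bonds. It expected a downhill step, but it expected the two adjacent nitrogen-nitrogen single bonds in the ring to temper the gain.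

Several correct numbers describe one saddle point, so let us take them in turn. What follows is electronic energy at ωB97M-V/def2-TZVP on geometries from B3LYP-D3(BJ)/def2-SVP in the gas phase wherever nothing else is named, with each barrier counted from the separated molecules. On that footing, the calculation finds a barrier in electronic energy above the separated molecules at ωB97M-V/def2-TZVP//B3LYP-D3(BJ)/def2-SVP in the gas phase that comes to 16.1 kcal/mol. On the height of this saddle point, the blind forecast of 10.0 kcal/mol for the barrier in electronic energy above the separated molecules at ωB97M-V/def2-TZVP//B3LYP-D3(BJ)/def2-SVP in the gas phase lies 6.1 kcal/mol under the calculated value.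

Now change the kind of energy. Next comes a barrier in electronic energy with zero-point energy above the separated molecules at ωB97M-V/def2-TZVP//B3LYP-D3(BJ)/def2-SVP in the gas phase that comes to 17.5 kcal/mol. The thermal step brings a barrier in enthalpy above the separated molecules at ωB97M-V/def2-TZVP//B3LYP-D3(BJ)/def2-SVP in the gas phase that comes to 16.9 kcal/mol.

The free energy of activation is the Gibbs free-energy difference between the saddle point and the starting state, the quantity that enters the rate constant. Its plain form appears as a barrier in free energy (harmonic, 1 atm) above the separated molecules at ωB97M-V/def2-TZVP//B3LYP-D3(BJ)/def2-SVP in the gas phase that comes to 30.3 kcal/mol. A different treatment of the vibrations gives a barrier in free energy (low modes after Grimme, 1 atm) above the separated molecules at ωB97M-V/def2-TZVP//B3LYP-D3(BJ)/def2-SVP in the gas phase that comes to 30.7 kcal/mol. The standard state is a further choice, and it gives a barrier in free energy (harmonic, 1 M) above the separated molecules at ωB97M-V/def2-TZVP//B3LYP-D3(BJ)/def2-SVP in the gas phase that comes to 28.4 kcal/mol. The same choice in the other treatment gives a barrier in free energy (low modes after Grimme, 1 M) above the separated molecules at ωB97M-V/def2-TZVP//B3LYP-D3(BJ)/def2-SVP in the gas phase that comes to 28.8 kcal/mol.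

Then ask where the count begins. The two partners can also sit as a complex at the reactant end of the path, and this minimum is a starting point of its own. From there, the climb is a barrier in electronic energy above the complex of the two partners at ωB97M-V/def2-TZVP//B3LYP-D3(BJ)/def2-SVP in the gas phase that comes to 19.8 kcal/mol. The same saddle point also shows a barrier in free energy (low modes after Grimme, 1 atm) above the complex of the two partners at ωB97M-V/def2-TZVP//B3LYP-D3(BJ)/def2-SVP in the gas phase that comes to 21.7 kcal/mol.

Where does the step lead? The path ends with a reaction energy of -45.1 kcal/mol in electronic energy between the minima at the two ends of the path at ωB97M-V/def2-TZVP//B3LYP-D3(BJ)/def2-SVP in the gas phase. The geometry method gives a reaction energy of -44.1 kcal/mol in electronic energy between the minima at the two ends of the path at B3LYP-D3(BJ)/def2-SVP in the gas phase. The calculation also has a reaction energy of -56.4 kcal/mol in electronic energy between the separate, relaxed molecules of the two sides at ωB97M-V/def2-TZVP//B3LYP-D3(BJ)/def2-SVP in the gas phase. The blind forecast of -50.0 kcal/mol for the reaction energy in electronic energy between the separate, relaxed molecules of the two sides at ωB97M-V/def2-TZVP//B3LYP-D3(BJ)/def2-SVP in the gas phase lies 6.4 kcal/mol over the calculated value.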